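Question: how high is the barrier of the cycloaddition `Cl[c:8]1o[cH:6][cH:5][cH:1]1.O=C1C=C(F)C(=O)[CH:2]=[CH:3]1>>O=C1C=C(F)C(=O)[C@H:2]2[C@@:8]3(Cl)O[C@H:6]([CH:5]=[CH:1]3)[C@@H:3]12`, and how does the number depend on the level at which it is evaluated?

Answer. Start with the structures as drawn. The furan `Cl[c:8]1[cH:1][cH:5][cH:6]o1` carries a chlorine atom on C8, next to the ring oxygen; the other carbon beside that oxygen, C6, bears a hydrogen atom. C1 and C5 lie between them. In the quinone `O=C1[CH:3]=[CH:2]C(=O)C(F)=C1`, C2 and C3 are the two ends of the unsubstituted double bond, and each is attached to a carbonyl carbon. The fluorine atom sits on the other double bond of that ring, on the side of the carbonyl group next to C2. C8-C2 forms and C6-C3 forms. C8-C1 drops to a single bond, C5-C6 drops to a single bond, C2-C3 drops to a single bond, and C1-C5 rises to a double bond. The product `O=C1C=C(F)C(=O)[C@@H:2]2[C@H:3]1[C@H:6]1[CH:5]=[CH:1][C@:8]2(Cl)O1` holds an oxygen bridge between C8 and C6. At the saddle point the reacting atoms form a ring of six atoms, and its shape is exo.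

How high does this saddle point lie, and what does the reaction release? A convention comes before any number: energies are given in electronic energy at B3LYP-D3(BJ)/def2-SVP in the gas phase, unless something else is named, and a barrier is counted from the separated molecules. For the geometry's own level the calculation finds a barrier of 11.6 kcal/mol in electronic energy above the separated molecules at B3LYP-D3(BJ)/def2-SVP in the gas phase. The balance of the step is a reaction energy in electronic energy between the separate, relaxed molecules of the two sides at B3LYP-D3(BJ)/def2-SVP in the gas phase that comes to -8.0 kcal/mol.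

What do the other levels give as single points on these geometries? Taking the same family of names, the next entry is a barrier of 22.2 kcal/mol in electronic energy above the separated molecules at B3LYP/6-31G(d)//B3LYP-D3(BJ)/def2-SVP in the gas phase. Set against the starting value, in electronic energy in the gas phase, the change from B3LYP-D3(BJ)/def2-SVP to B3LYP/6-31G(d)//B3LYP-D3(BJ)/def2-SVP raises the barrier, counted from the separated molecules, by 10.6 kcal/mol. Its companion is a reaction energy in electronic energy between the separate, relaxed molecules of the two sides at B3LYP/6-31G(d)//B3LYP-D3(BJ)/def2-SVP in the gas phase that comes to 0.7 kcal/mol.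

Next comes a barrier of 15.7 kcal/mol in electronic energy above the separated molecules at B3LYP-D3(BJ)/def2-TZVP//B3LYP-D3(BJ)/def2-SVP in the gas phase. Here in electronic energy in the gas phase, the change from B3LYP-D3(BJ)/def2-SVP to B3LYP-D3(BJ)/def2-TZVP//B3LYP-D3(BJ)/def2-SVP raises the barrier, counted from the separated molecules, by 4.1 kcal/mol.

Turning to the remaining pair of levels, one obtains a barrier of 7.6 kcal/mol in electronic energy above the separated molecules at PBE0-D3(BJ)/def2-SVP//B3LYP-D3(BJ)/def2-SVP in the gas phase. For this one, in electronic energy in the gas phase, the change from B3LYP-D3(BJ)/def2-SVP to PBE0-D3(BJ)/def2-SVP//B3LYP-D3(BJ)/def2-SVP lowers the barrier, counted from the separated molecules, by 4.1 kcal/mol. The final entry is a barrier of 11.1 kcal/mol in electronic energy above the separated molecules at PBE0-D3(BJ)/def2-TZVP//B3LYP-D3(BJ)/def2-SVP in the gas phase. As for its shift, in electronic energy in the gas phase, the change from B3LYP-D3(BJ)/def2-SVP to PBE0-D3(BJ)/def2-TZVP//B3LYP-D3(BJ)/def2-SVP moves the barrier, counted from the separated molecules, by 0.6 kcal/mol, which counts as about the same.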